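Question: for the cycloaddition `N#C[c:3]1[cH:4][cH:2]o[cH:8]1.CO/[CH:6]=[CH:5]/C#N>>CO[C@@H:6]1[C@@H:8]2O[C@@H:2]([CH:4]=[C:3]2C#N)[C@H:5]1C#N`, how high is the barrier at each of the levels applied to it?

Answer. Read the structures as drawn. The furan `N#C[c:3]1[cH:4][cH:2]o[cH:8]1` is a ring of five atoms, and it carries a cyano group on C3. C2 and C8 are the two ring carbons joined to the ring oxygen; C8 is also joined to C3, and C2 to C4, which bears only hydrogen. In the alkene `CO/[CH:6]=[CH:5]/C#N`, C6 bears the methoxy group and C5 bears a cyano group.

The product `CO[C@H:6]1[C@H:5](C#N)[C@@H:2]2[CH:4]=[C:3](C#N)[C@H:8]1O2` holds two new bonds: C2-C5 forms and C8-C6 forms. Within the former furan, C2-C4 drops to a single bond, C3-C8 drops to a single bond, and C4-C3 rises to a double bond. In the alkene, C5-C6 drops to a single bond. At the saddle point the reacting atoms C2, C4, C3, C8, C6 and C5 form a ring of six atoms, and its shape is endo. The ring oxygen stays bonded to C2 and C8 and bridges them in the product.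

The saddle point and the minima on both sides were optimised at B3LYP-D3(BJ)/def2-SVP in the gas phase; every other level is a single point on those structures. How high is the barrier at each level, and what does the reaction energy come to? On the convention, what follows is electronic energy at B3LYP-D3(BJ)/def2-SVP in the gas phase wherever nothing else is named, with each barrier counted from the separated molecules.

As for the climb to the saddle point, the barrier in electronic energy above the separated molecules in the gas phase, always with the saddle point and the minima on both sides as optimised at B3LYP-D3(BJ)/def2-SVP, comes to 25.6 kcal/mol at B3LYP-D3(BJ)/def2-SVP, 33.6 kcal/mol at B3LYP/6-31G(d), 34.8 kcal/mol at B3LYP/def2-SVP and 31.7 kcal/mol at ωB97X-D/def2-TZVP.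

Next the two sides of the reaction. The geometry's own level yields a -0.9 kcal/mol reaction energy in electronic energy between the separate, relaxed molecules of the two sides at B3LYP-D3(BJ)/def2-SVP in the gas phase. The single points give a 4.5 kcal/mol reaction energy in electronic energy between the separate, relaxed molecules of the two sides at B3LYP/6-31G(d)//B3LYP-D3(BJ)/def2-SVP in the gas phase, and then a 7.2 kcal/mol reaction energy in electronic energy between the separate, relaxed molecules of the two sides at B3LYP/def2-SVP//B3LYP-D3(BJ)/def2-SVP in the gas phase. The remaining level comes to a -3.4 kcal/mol reaction energy in electronic energy between the separate, relaxed molecules of the two sides at ωB97X-D/def2-TZVP//B3LYP-D3(BJ)/def2-SVP in the gas phase.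

Now the shifts of the barrier. For the dispersion term, at B3LYP-D3(BJ)/def2-SVP, in electronic energy, the D3(BJ) dispersion term lowers the barrier, counted from the separated molecules, by 9.2 kcal/mol. Turning to the other levels, set against B3LYP-D3(BJ)/def2-SVP, B3LYP/6-31G(d)//B3LYP-D3(BJ)/def2-SVP raises the barrier, counted from the separated molecules, by 8.0 kcal/mol, both in electronic energy in the gas phase. Finally, set against B3LYP-D3(BJ)/def2-SVP, ωB97X-D/def2-TZVP//B3LYP-D3(BJ)/def2-SVP raises the barrier, counted from the separated molecules, by 6.1 kcal/mol, both in electronic energy in the gas phase.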